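Start with what sits on the reacting carbons. `C[c:8]1[n:6][cH:4][cH:11][n:9][n:3]1` is a six-membered ring with three nitrogens. In it, C8 carries a methyl group and stands between N3 and N6, while C11 carries a hydrogen and stands between N9 and C4. In the alkene `C/[CH:5]=[CH:2]/SC`, C2 bears the methylthio group and C5 bears a methyl group. The two new bonds are C8-C5 and C11-C2, so the two methyl-bearing carbons end up as neighbours. C5-C2 drops to a single bond, and the bicyclic product is drawn with double bonds at N3-N9 and N6-C4.

The forecaster reasoned that the ring nitrogens pull density out of the ring carbons and that the methylthio group pushes density toward C5. That match should help the climb, while the methyl groups on C8 and C5 should hinder the bond forming between them. The forecaster expected the change of two pi bonds into two sigma bonds to release energy, though short of an extreme amount. It thought the lost ring stabilisation and the neighbouring methyl groups would give some of that back.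

Now for real numbers: unless something else is named, an energy here is an electronic energy at ωB97M-V/def2-TZVP on geometries from B3LYP-D3(BJ)/def2-SVP in the gas phase, and a barrier is counted from the separated molecules. For this pair the calculation arrives at a barrier of 22.8 kcal/mol in electronic energy above the separated molecules at ωB97M-V/def2-TZVP//B3LYP-D3(BJ)/def2-SVP in the gas phase. The blind forecast of 23.0 kcal/mol for the barrier in electronic energy above the separated molecules at ωB97M-V/def2-TZVP//B3LYP-D3(BJ)/def2-SVP in the gas phase came out 0.2 kcal/mol too high, which counts as a hit. The overall balance of the reaction is a reaction energy in electronic energy between the separate, relaxed molecules of the two sides at ωB97M-V/def2-TZVP//B3LYP-D3(BJ)/def2-SVP in the gas phase that comes to -15.7 kcal/mol. The blind forecast of -22.0 kcal/mol for the reaction energy in electronic energy between the separate, relaxed molecules of the two sides at ωB97M-V/def2-TZVP//B3LYP-D3(BJ)/def2-SVP in the gas phase came out 6.3 kcal/mol too low.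

The same saddle point can be quoted in other currencies. Zero-point energy is the vibrational energy that a molecule keeps even at absolute zero. With that term included, the step shows a barrier of 24.6 kcal/mol in electronic energy with zero-point energy above the separated molecules at ωB97M-V/def2-TZVP//B3LYP-D3(BJ)/def2-SVP in the gas phase. Enthalpy is the next entry, with a barrier of 23.6 kcal/mol in enthalpy above the separated molecules at ωB97M-V/def2-TZVP//B3LYP-D3(BJ)/def2-SVP in the gas phase. Free energy comes next, at a barrier of 39.4 kcal/mol in free energy (harmonic, 1 atm) above the separated molecules at ωB97M-V/def2-TZVP//B3LYP-D3(BJ)/def2-SVP in the gas phase. A different treatment of the low modes gives a barrier of 39.3 kcal/mol in free energy (low modes after Grimme, 1 atm) above the separated molecules at ωB97M-V/def2-TZVP//B3LYP-D3(BJ)/def2-SVP in the gas phase. A change of standard state then ends this series at a barrier of 37.4 kcal/mol in free energy (low modes after Grimme, 1 M) above the separated molecules at ωB97M-V/def2-TZVP//B3LYP-D3(BJ)/def2-SVP in the gas phase.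

The starting point of the count is a choice too. The two molecules can sit together as a complex at the reactant end of the path, and from there the calculation has a barrier of 29.7 kcal/mol in electronic energy above the complex of the two partners at ωB97M-V/def2-TZVP//B3LYP-D3(BJ)/def2-SVP in the gas phase. Counting free energy from that complex, the step stands at a barrier of 32.5 kcal/mol in free energy (low modes after Grimme, 1 M) above the complex of the two partners at ωB97M-V/def2-TZVP//B3LYP-D3(BJ)/def2-SVP in the gas phase.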